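Start with what sits around the reacting atoms. In the dipole `CC(=O)[N-:5][N+:7](C)=[CH2:4]`, C4 is a bare methylene end, double-bonded to the positively charged N7, which carries a methyl group. N5, formally negative, bears an acetyl group. In the alkene `CN(C)[CH:8]=[CH2:6]`, C6 is again a methylene end, and C8 holds a dimethylamino group. In this step C4-C6 forms and N5-C8 forms, and the product `CC(=O)[N:5]1[N:7](C)[CH2:4][CH2:6][C@@H:8]1N(C)C` has a saturated five-membered ring. The shape of the transition state is exo.

The forecaster reasoned that the amino lone pair would push electron density onto C6. It thought that C4, next to the charged nitrogen, would be the electrophilic end of the dipole. The acetyl group was expected to spread out the negative charge on N5 and so to add something to the climb, and the forecaster judged that the alkene's nucleophilic character would make up for this. For the reaction energy, the forecaster argued that swapping two pi bonds for two sigma bonds should release energy. Quenching the dipole's charge separation was expected to add to that release. It thought that the lost conjugation in both partners would take a part of it back.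

Now the convention for the energies: what follows is electronic energy at ωB97M-V/def2-TZVP on geometries from B3LYP-D3(BJ)/def2-SVP in the gas phase wherever nothing else is named, with each barrier counted from the separated molecules. The saddle point stands for a barrier of 10.0 kcal/mol in electronic energy above the separated molecules at ωB97M-V/def2-TZVP//B3LYP-D3(BJ)/def2-SVP in the gas phase. The blind forecast of 12.0 kcal/mol for the barrier in electronic energy above the separated molecules at ωB97M-V/def2-TZVP//B3LYP-D3(BJ)/def2-SVP in the gas phase lies 2.0 kcal/mol over the calculated value and counts as a hit. On the energy of the whole step, the blind forecast of -32.0 kcal/mol for the reaction energy in electronic energy between the separate, relaxed molecules of the two sides at ωB97M-V/def2-TZVP//B3LYP-D3(BJ)/def2-SVP in the gas phase lies 15.6 kcal/mol over the calculated value.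

That same saddle point can be quoted in other kinds of energy. With zero-point energy included, the calculation has a barrier of 11.2 kcal/mol in electronic energy with zero-point energy above the separated molecules at ωB97M-V/def2-TZVP//B3LYP-D3(BJ)/def2-SVP in the gas phase. Next in line, going from electronic energy to enthalpy at B3LYP-D3(BJ)/def2-SVP in the gas phase moves the barrier, counted from the separated molecules, by 0.7 kcal/mol, which counts as about the same. The free energy of activation is the free-energy gap between the transition state and the starting materials, the quantity that goes into a rate expression. For this step it comes as a barrier of 24.2 kcal/mol in free energy (harmonic, 1 atm) above the separated molecules at ωB97M-V/def2-TZVP//B3LYP-D3(BJ)/def2-SVP in the gas phase. Treating the low modes after Grimme leaves a barrier of 24.6 kcal/mol in free energy (low modes after Grimme, 1 atm) above the separated molecules at ωB97M-V/def2-TZVP//B3LYP-D3(BJ)/def2-SVP in the gas phase. Changing the standard state as well brings a barrier of 22.7 kcal/mol in free energy (low modes after Grimme, 1 M) above the separated molecules at ωB97M-V/def2-TZVP//B3LYP-D3(BJ)/def2-SVP in the gas phase.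

Last comes the choice of level, with the geometries kept fixed: on the geometries optimised at B3LYP-D3(BJ)/def2-SVP, the saddle point's and those of the minima on both sides, the barrier in electronic energy above the separated molecules in the gas phase comes to 4.8 kcal/mol at B3LYP-D3(BJ)/def2-SVP, 7.6 kcal/mol at B3LYP-D3(BJ)/def2-TZVP, 10.1 kcal/mol at M06-2X/def2-TZVP, 9.5 kcal/mol at ωB97X-D/def2-TZVP and 10.0 kcal/mol at ωB97M-V/def2-TZVP.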